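What sits on the reacting atoms of `C[C@@H:3]1[C:8](c2ccoc2)=[CH:5][CH2:6][S:2]1(=O)=O>>C/[CH:3]=[C:8](\c1ccoc1)[CH:5]=[CH2:6].O=[S:2]=O`? C3 carries a methyl group, and C8, its neighbour in the five-membered ring, carries a furan ring, while C5 and C6 bear only hydrogens and S2 bears two oxygens. What has to change can be read from the two sides. The C3-S2 and C6-S2 bonds break, C3-C8 rises to a double bond, C5-C6 rises to a double bond, and C8-C5 drops to a single bond. As drawn, from left to right, this step is a cheletropic loss of sulfur dioxide from a 3-sulfolene to a diene.

What should that cost? The forecaster reasoned that breaking the two bonds to sulfur would be the main expense, with the new conjugation paying part of it back. It expected the methyl group to weaken the C3-S2 bond and the furan ring to ease the transition state through delocalization, so the barrier should sit somewhat below that of the bare ring. The forecaster reasoned that two bonds to sulfur were being traded for one extra double bond plus sulfur dioxide. A moderately uphill electronic reaction energy would follow from that trade.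

Those are arguments, and a number needs a stated convention. Barriers are counted from the reactant at its lowest located minimum; unless something else is named they are given in electronic energy, in the gas phase, at ωB97M-V/def2-TZVP//B3LYP-D3(BJ)/def2-SVP. How high is the saddle point on that count? The calculation reaches a barrier in electronic energy above the reactant at its lowest located minimum at ωB97M-V/def2-TZVP//B3LYP-D3(BJ)/def2-SVP in the gas phase that comes to 34.4 kcal/mol. The blind forecast of 32.0 kcal/mol for the barrier in electronic energy above the reactant at its lowest located minimum at ωB97M-V/def2-TZVP//B3LYP-D3(BJ)/def2-SVP in the gas phase came out 2.4 kcal/mol too low.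

Is the bare electronic figure the whole answer? Zero-point energy is the first thing to bring in, and the saddle point then shows a barrier in electronic energy with zero-point energy above the reactant at its lowest located minimum at ωB97M-V/def2-TZVP//B3LYP-D3(BJ)/def2-SVP in the gas phase that comes to 32.5 kcal/mol. The enthalpy of activation is the enthalpy difference between the transition state and the reactant, which adds zero-point and thermal energy to the electronic difference. For this quantity the step has a barrier in enthalpy above the reactant at its lowest located minimum at ωB97M-V/def2-TZVP//B3LYP-D3(BJ)/def2-SVP in the gas phase that comes to 32.8 kcal/mol.

Which free energy is meant? The harmonic treatment yields a barrier in free energy (harmonic, 1 atm) above the reactant at its lowest located minimum at ωB97M-V/def2-TZVP//B3LYP-D3(BJ)/def2-SVP in the gas phase that comes to 31.9 kcal/mol. What happens when the low modes are handled separately? That treatment yields a barrier in free energy (low modes after Grimme, 1 atm) above the reactant at its lowest located minimum at ωB97M-V/def2-TZVP//B3LYP-D3(BJ)/def2-SVP in the gas phase that comes to 32.1 kcal/mol. The standard state is the last choice to test. The harmonic treatment now gives a barrier in free energy (harmonic, 1 M) above the reactant at its lowest located minimum at ωB97M-V/def2-TZVP//B3LYP-D3(BJ)/def2-SVP in the gas phase that comes to 31.9 kcal/mol. The low-mode treatment gives a barrier in free energy (low modes after Grimme, 1 M) above the reactant at its lowest located minimum at ωB97M-V/def2-TZVP//B3LYP-D3(BJ)/def2-SVP in the gas phase that comes to 32.1 kcal/mol.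

Where does the step lead? The path ends at a reaction energy in electronic energy between the minima at the two ends of the path at ωB97M-V/def2-TZVP//B3LYP-D3(BJ)/def2-SVP in the gas phase that comes to 14.9 kcal/mol. The geometry method gives a reaction energy in electronic energy between the minima at the two ends of the path at B3LYP-D3(BJ)/def2-SVP in the gas phase that comes to 3.3 kcal/mol. The separated products stand at a reaction energy in electronic energy between the separate, relaxed molecules of the two sides at ωB97M-V/def2-TZVP//B3LYP-D3(BJ)/def2-SVP in the gas phase that comes to 20.0 kcal/mol. The blind forecast of 10.0 kcal/mol for the reaction energy in electronic energy between the separate, relaxed molecules of the two sides at ωB97M-V/def2-TZVP//B3LYP-D3(BJ)/def2-SVP in the gas phase came out 10.0 kcal/mol too low.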